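As drawn, the ylide `[CH2-:6]/[N+:2](C)=[CH:5]/C#N` has a bare methylene end, C6, on the positively charged nitrogen N2, and a cyano group on its other terminus, C5. The alkene `[CH2:7]=[CH:4][Se]C` carries a methylseleno group on C4, and C7 is an unsubstituted methylene carbon. In the second member, the alkene `[CH2:7]=[CH:4]C(C)(C)C` carries a tert-butyl group on that same carbon. That is the one change, and it sits directly on a reacting atom. The new bonds are C6-C4 and C5-C7, and C7-C4 and N2-C5 each drop to a single bond. The product `C[Se][C@@H]1C[C@H](C#N)N(C)C1` is a five-membered ring with one nitrogen.

The forecaster reasoned that the selenium lone pair would conjugate with the alkene and raise its occupied frontier orbital. The forecaster expected this to put extra charge on C7 to suit the electron-poor C5. It reasoned that selenium would also stabilize positive character at C4. The forecaster thought that the tert-butyl group would offer none of this and that its size would bring repulsion with the nitrogen methyl. The forecaster concluded that the methylseleno alkene would show a clearly lower barrier.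

What follows is electronic energy at ωB97M-V/def2-TZVP on geometries from B3LYP-D3(BJ)/def2-SVP in the gas phase wherever nothing else is named, with each barrier counted from the separated molecules. Each member's transition state is the endo one; the exo paths are not compared here. On the order of the two members, the blind forecast that the methylseleno member would have the lower barrier holds: the barrier in electronic energy above the separated molecules at ωB97M-V/def2-TZVP//B3LYP-D3(BJ)/def2-SVP in the gas phase for the tert-butyl member, 5.6 kcal/mol, is higher than that for the methylseleno member, 0.8 kcal/mol. The blind forecast of 4.0 kcal/mol for the gap by which the methylseleno member would lie below the other, both barriers taken in electronic energy above the separated molecules at ωB97M-V/def2-TZVP//B3LYP-D3(BJ)/def2-SVP in the gas phase, came out 0.8 kcal/mol too small, which counts as a hit. Stated from one member to the other, the barrier in electronic energy above the separated molecules at ωB97M-V/def2-TZVP//B3LYP-D3(BJ)/def2-SVP in the gas phase of the methylseleno member lies 4.8 kcal/mol below that of the tert-butyl member.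

By bond order is meant the Wiberg bond order in the IAO basis, at B3LYP-D3(BJ)/def2-SVP. The varied group stands on C4. The bond to ask about next is C6-C4, set beside C5-C7 at the other alkene carbon. In the optimised structures, at the transition state of the methylseleno member, C6-C4 and C5-C7 are about equally far along, and at the transition state of the tert-butyl member, C6-C4 and C5-C7 are about equally far along. The transition state is early in both members. For the measures of progress, the two members are about the same in the mean share of their change in bond order that the two forming bonds have made, the share of its change in bond order that C5-C7 has made, the share of its change in bond order that C6-C4 has made and the synchronicity, all at the transition state.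

At the end of the step stands the ring, where the reaction energy in electronic energy between the separate, relaxed molecules of the two sides at ωB97M-V/def2-TZVP//B3LYP-D3(BJ)/def2-SVP in the gas phase for the methylseleno member, -63.7 kcal/mol, is higher than that for the tert-butyl member, -65.5 kcal/mol. Last comes the energy of the optimised geometries themselves: the barrier in electronic energy above the separated molecules at B3LYP-D3(BJ)/def2-SVP in the gas phase for the methylseleno member, -1.9 kcal/mol, is lower than that for the tert-butyl member, 2.3 kcal/mol.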